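In `[CH:4]#[N+:3][CH2-:1].COC(=O)C1=CC(=O)[CH:2]=[CH:6]C1=O>>COC(=O)C1=CC(=O)[C@@H:2]2[CH:4]=[N:3][CH2:1][C@@H:6]2C1=O`, which bonds change, and how far does the barrier move between two kinds of calculation?

Two new bonds have to be made, C4-C2 and C1-C6, and C2-C6 drops to a single bond. As drawn, from left to right, this step is a 1,3-dipolar cycloaddition of a nitrile ylide to an alkene.

Take the two molecules in turn. The nitrile ylide `[CH:4]#[N+:3][CH2-:1]` is a chain of three heavy atoms: C4 at one end bears one hydrogen and is joined to N3 by a triple bond, N3 carries the formal positive charge, and C1 at the other end is a methylene carbon with the formal negative charge. The alkene partner `COC(=O)C1=CC(=O)[CH:2]=[CH:6]C1=O` is a six-membered quinone ring with two ring carbonyl groups set opposite each other. Its ring holds two carbon-carbon double bonds. One of them is C2-C6, with one hydrogen on each of C2 and C6, and each of these two atoms is joined to one ring carbonyl carbon. The other double bond carries the methyl ester group at one of its carbons and a hydrogen at the other, and it stays untouched as drawn. The ester-bearing carbon is the ring neighbour of the carbonyl carbon on C6, and the carbonyl carbon on C2 is the neighbour of the ring carbon that bears hydrogen. So the two ends of C2-C6 differ in what lies beyond their carbonyl groups, and as drawn C4 goes to C2 while C1 goes to C6.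

The product keeps the six-membered ring and gains a fused five-membered ring made of C2, C4, N3, C1 and C6. In it C4 bears one hydrogen and a double bond to N3, C1 is a methylene carbon, and the formal charges are gone; C2 and C6 each bear one hydrogen and are stereocentres as drawn.

Both barriers are electronic energies in the gas phase, counted from the complex of the two partners, on geometries from B3LYP-D3(BJ)/def2-SVP. From the separated molecules this step's barrier at M06-2X/def2-TZVP reads -4.6 kcal/mol: the minus sign means that the saddle point lies below them; they first bind to a complex 8.7 kcal/mol below them, and from that complex the barriers here are counted.

The barrier of this step: 4.1 kcal/mol at M06-2X/def2-TZVP; 3.6 kcal/mol at ωB97M-V/def2-TZVP; the move, -0.5 kcal/mol. Its class, 193 steps computed alike, has a median of 0.0 kcal/mol for that change, with eight of ten from -0.3 kcal/mol to +0.5 kcal/mol: this step lies under the lower end of that span. Between M06-2X/def2-TZVP and ωB97M-V/def2-TZVP the class's median move is small, 0.0 kcal/mol: on a next step of this class computed alike it is the allowance that counts: 0.5 kcal/mol around the barrier at M06-2X/def2-TZVP with the median added, as in eight of ten or more of these steps. On this step itself 4.1 kcal/mol with the median added gives 4.1 kcal/mol, 0.5 kcal/mol from the 3.6 kcal/mol at ωB97M-V/def2-TZVP: within that allowance; the allowance is the longer of the span's two sides, so a step beyond the span's nearer end can still lie within the allowance; without the median added the miss is 0.5 kcal/mol; this step is one of the 193 steps counted.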